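`C[C:5]1(C)[CH:1]=[C:6](c2cc(F)cc(F)c2)[CH:4]=[CH:2][S:7]1>>C[C:5](C)=[CH:1]/[C:6](c1cc(F)cc(F)c1)=[CH:4]\[CH:2]=[S:7]`

`C[C:5]1(C)[CH:1]=[C:6](c2c(F)c(F)c(F)c(F)c2F)[CH:4]=[CH:2][S:7]1>>C[C:5](C)=[CH:1]/[C:6](c1c(F)c(F)c(F)c(F)c1F)=[CH:4]\[CH:2]=[S:7]`

One class holds both reactions shown: taken from left to right as drawn, either one is a six-electron ring opening of a 2H-thiopyran, in which the bond from sulfur to the saturated ring carbon breaks, to an open-chain thiocarbonyl compound with a cis middle double bond.

The 3,5-difluorophenyl member and the pentafluorophenyl member share one frame on each side. On the left-hand side of both stands a six-membered ring that contains one sulfur atom and carries two methyl groups on its saturated carbon. The ring atoms run S7, C2, C4, C6, C1, C5 and back to S7, with both methyl groups on C5. On the right-hand side of both stands an open chain running C5, C1, C6, C4, C2, S7, with the two methyl groups at the C5 end and a thiocarbonyl group at the other.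

The changes in the bonds are the same for both members. S7-C5 breaks, so the ring opens. C5-C1, C6-C4 and S7-C2 each rise to a double bond. C1-C6 and C4-C2 each drop to a single bond.

The one changed group stands on C6. In the 3,5-difluorophenyl member it carries fluorine at the two ring positions meta to the bond to C6, and in the pentafluorophenyl member at all five free ring positions. On both sides of each reaction the group sits directly on C6, an atom whose bonds change. Counted along the drawn bonds, C6 lies two bonds from C5 and three from S7, the two ends of the broken bond.

A reaction energy is, for both members, the difference between the reactant and the product, each at its lowest located minimum, left-hand side subtracted from right-hand side; which member has the lower, that is the more negative, reaction energy is said only for differences above 1.0 kcal/mol; only the medium changes; the reaction energies stay electronic and at B3LYP-D3(BJ)/def2-SVP; the structures of reactants and products were optimised once, in the gas phase, and both media use them.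

In the gas phase, 13.2 kcal/mol is computed as the reaction energy of the 3,5-difluorophenyl member, 15.4 kcal/mol as that of the pentafluorophenyl member; the 3,5-difluorophenyl member's reaction energy is the lower of the two, by 2.2 kcal/mol.

For the reaction energy in a conductor-like polarizable continuum model of toluene the calculation returns 12.5 kcal/mol for the 3,5-difluorophenyl member and 14.9 kcal/mol for the pentafluorophenyl member; the 3,5-difluorophenyl member's reaction energy is the lower of the two, by 2.4 kcal/mol.

The difference, the pentafluorophenyl member's reaction energy less the 3,5-difluorophenyl member's, is what a formal exchange would cost or give: the pentafluorophenyl member's reaction forwards together with the 3,5-difluorophenyl member's backwards.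

From the gas phase to the conductor-like model of toluene, -0.7 kcal/mol is the shift of the 3,5-difluorophenyl member's reaction energy and -0.5 kcal/mol that of the pentafluorophenyl member's; the difference between the two changes by 0.2 kcal/mol, from +2.2 kcal/mol to +2.4 kcal/mol.

The count for this class covers 222 pairs built from 205 reactions: this change of medium shifts a reaction energy by 0.7 kcal/mol and the difference within a pair by 0.3 kcal/mol, median sizes; in eight pairs out of ten the difference changes by at most 0.6 kcal/mol; a lower member is named in the gas phase in 181 pairs; in the conductor-like model of toluene that member stays lower in 177, gives way in none, and the call is too close in 4; this pair is part of that count.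

For a pair of the class that was not counted, estimate the difference in the conductor-like model of toluene by the one in the gas phase; eight times out of ten the two lie within 0.6 kcal/mol; in 177 of the 181 ranked pairs the lower member stays the same; single reaction energies are shifted at least twice as much, 0.7 kcal/mol against 0.3 kcal/mol in the median; agreement between the two settings is counted; the accuracy of the continuum model is a separate matter.

Held against that rule, this pair's difference changes by 0.2 kcal/mol, within the rule's 0.6 kcal/mol; the ranking is the same both times: the 3,5-difluorophenyl member lies lower in the gas phase and in the conductor-like model of toluene.

How often such an estimate holds was counted on some computed cases of the class; for further cases it may hold less often.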